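`C[S@:4](=[O:8])[S:9][CH:6](c1ccco1)c1ccco1`

Start with carbon C6 of `C[S@:4](=[O:8])[S:9][CH:6](c1ccco1)c1ccco1`: it carries H6, S9 and two furan rings, each joined through the ring carbon next to the ring oxygen. S9 links C6 to the other sulfur, S4, which bears a methyl group and a double bond to O8. S4 is drawn with a fixed configuration. The reaction as drawn is `C[S@:4](=[O:8])[S:9][CH:6](c1ccco1)c1ccco1>>C[S:4][OH:8].c1coc([C:6](c2ccco2)=[S:9])c1`.

The step drawn here, read from left to right, is a syn elimination of a thiosulfinate over five centres, giving a thiocarbonyl compound and a sulfenic acid.

One molecule stands on the left and two stand on the right. One product, `C[S:4][OH:8]`, is the sulfenic acid: it has a methyl group on S4, a single link from S4 to O8, and the former H6 on O8. The other product, `[S:9]=[C:6](c1ccco1)c1ccco1`, is the thiocarbonyl compound: C6 holds its two furan rings and is doubly bonded to S9. One new bond appears on the product side: H6-O8 forms. Two bonds are gone: H6-C6 breaks and S9-S4 breaks. H6 passes from C6 to O8. C6-S9 rises to a double bond, and S4-O8 drops to a single bond. H6, C6, S9, S4 and O8 are the reacting atoms, and at the transition state they form a ring of five atoms. In the product, S4 has two neighbours, the methyl carbon and O8, and carries no stereo mark. C6 has three neighbours in its product, none of them a hydrogen.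

The geometries come from B3LYP-D3(BJ)/def2-SVP and stay the same at both levels; a reaction energy is the difference between the separate, relaxed molecules of the two sides; the energies are electronic, in the gas phase. At B3LYP/def2-SVP this step's reaction energy is -5.9 kcal/mol; at B3LYP-D3(BJ)/def2-SVP it is 3.2 kcal/mol; the shift is +9.1 kcal/mol; so the reaction energy changes sign with the level. For this class (83 counted steps), the median shift is +7.3 kcal/mol and eight of ten fall between +6.1 kcal/mol and +8.6 kcal/mol; this step is among those counted and lies over that span. On a further step of the class, the estimate of the reaction energy at B3LYP-D3(BJ)/def2-SVP is the value at B3LYP/def2-SVP plus 7.3 kcal/mol, allowing 1.3 kcal/mol (how far the span above reaches from its median); the margin is on the shift between the two levels alone, not on how accurate either level is. Worked on this step, -5.9 kcal/mol plus 7.3 kcal/mol makes 1.4 kcal/mol, where B3LYP-D3(BJ)/def2-SVP gives 3.2 kcal/mol; the difference, 1.8 kcal/mol, is outside the margin. The def2-SVP basis is too small for the bonds of oxidised sulfur. On the same geometries the more reliable ωB97M-V/def2-TZVP gives this step a reaction energy of +13.3 kcal/mol.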